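Frontier orbital energies open the reading of the step `CC[CH:7]=[N+:4]=[N-:8].C1COC([C:9]#[N:3])O1>>CC[C@H:7]1[N:4]=[N:8][N:3]=[C:9]1C1OCCO1`, in which partner A is `CC[CH:7]=[N+:4]=[N-:8]`, which bears N4, C7 and N8, and partner B is `[N:3]#[C:9]C1OCCO1`, which bears N3 and C9. Partner A has the HOMO of partner A at -5.7 eV at B3LYP-D3(BJ)/def2-SVP and the LUMO of partner A at -1.2 eV at B3LYP-D3(BJ)/def2-SVP. Partner B has the HOMO of partner B at -8.1 eV at B3LYP-D3(BJ)/def2-SVP and the LUMO of partner B at 0.2 eV at B3LYP-D3(BJ)/def2-SVP. Pairing the orbitals across the two molecules, the gap from the HOMO of partner B to the LUMO of partner A at B3LYP-D3(BJ)/def2-SVP, 6.9 eV, is larger than the gap from the HOMO of partner A to the LUMO of partner B at B3LYP-D3(BJ)/def2-SVP, 5.9 eV.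

As drawn, from left to right, this step is a 1,3-dipolar cycloaddition of a diazo compound to a cyano group.

The drawn structures show what has to change. C7 carries an ethyl group and a hydrogen, N4 in the middle of the chain bears the formal positive charge, and N8 at its end bears the formal negative charge. C9 is the carbon of the cyano group, and it is bonded to the carbon between the two oxygen atoms of a five-membered ring. Two bonds form, C7-C9 and N8-N3, and they close a ring made of C7, N4, N8, N3 and C9. C7-N4 drops to a single bond. C9-N3 is drawn triple in partner B and double in the product, while N4-N8 is drawn double on both sides. How long are the new bonds at the saddle point, which of them has come further, and where does the saddle point lie between the two ends of the path?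

By bond order is meant the Wiberg bond order in the IAO basis, by charge the IAO charge, at B3LYP-D3(BJ)/def2-SVP. The optimised saddle point has lengths of 2.01 Å for C7-C9 and 2.39 Å for N8-N3 at the transition state. The ring of the product carries C7-C9 at 1.50 Å at the product end of the path and N8-N3 at 1.46 Å. In terms of bond order, the bond order of C7-C9 at the transition state, 0.42, is larger than that of N8-N3, 0.24. C7-C9 has covered 42% of the way to its product bond order at the transition state, and N8-N3 has covered 23% of the way to its product bond order. At the transition state, N8-N3 is less advanced than C7-C9. The bonds already present in the partners stand at a C7-N4 bond order of 1.20 at the transition state and a C9-N3 bond order of 2.50. The two forming bonds have made 33% of their change in bond order on average, and the saddle point is early. The path runs in one stage.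

Which partner gives electrons on the way to this point? Partner A has given up 0.22 e of charge at the transition state, and partner B has taken up 0.22 e of charge at the transition state. The nitrogen end of partner A appears as N8 with a charge of -0.20 e at the reactant end of the path and then N8 with a charge of -0.02 e at the transition state. The nitrogen of partner B appears as N3 with a charge of -0.21 e at the reactant end of the path and then N3 with a charge of -0.32 e at the transition state.

What does it cost to bend each partner into shape? Unless something else is named, barriers are counted from the separated molecules and given in electronic energy, in the gas phase, at ωB97M-V/def2-TZVP//B3LYP-D3(BJ)/def2-SVP. The 17.8 kcal/mol of electronic energy to distort partner A, the 11.3 kcal/mol of electronic energy to distort partner B and the electronic interaction energy of -19.1 kcal/mol between them add up to the barrier of 10.0 kcal/mol in electronic energy above the separated molecules at B3LYP-D3(BJ)/def2-SVP in the gas phase. Between the two partners, the electronic distortion energy of partner B at B3LYP-D3(BJ)/def2-SVP in the gas phase, 11.3 kcal/mol, is smaller than that of partner A, 17.8 kcal/mol.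

How high is the barrier, and where does the step end? The calculation gives a 14.2 kcal/mol barrier above the separated molecules, in electronic energy at ωB97M-V/def2-TZVP//B3LYP-D3(BJ)/def2-SVP in the gas phase. The step ends with a -21.0 kcal/mol reaction energy between the separate, relaxed molecules of the two sides, in electronic energy at ωB97M-V/def2-TZVP//B3LYP-D3(BJ)/def2-SVP in the gas phase.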